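Reading `CO[Si:5]OC.Cc1ccc([SiH3:4])cc1>>CO[SiH:5](OC)[SiH2:4]c1ccc(C)cc1` from left to right, Si5-Si4 and Si5-H4 form and Si4-H4 breaks. The step drawn here, read from left to right, is an insertion of a silylene into the Si-H bond of a hydrosilane.

In `CO[Si:5]OC` the atom Si5 carries two methoxy groups and nothing else. In `Cc1ccc([SiH3:4])cc1` the atom Si4 carries a methylphenyl ring and three hydrogens, and H4 is one of those three. The drawn product `CO[SiH:5](OC)[SiH2:4]c1ccc(C)cc1` keeps both methoxy groups on Si5, which now also holds the former H4 and Si4, while Si4 retains the ring and two hydrogens. Two bonds thus form at Si5, and one breaks at Si4.

The saddle point and the minima on both sides were optimised at B3LYP-D3(BJ)/def2-SVP in the gas phase, and each of the other levels here is a single point on those structures. How high does the saddle point lie above the complex of the partners? How far does that number differ from one level to another? What does the reaction energy come to at each level?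

Unless the sentence names something else, read every energy as electronic energy at B3LYP-D3(BJ)/def2-SVP in the gas phase and every barrier as measured from the complex of the two partners.

The shifts come ahead of the barriers, beginning with two levels that share one basis set and differ in functional. In electronic energy in the gas phase, the change from B3LYP-D3(BJ)/def2-SVP to B3LYP/6-31G(d)//B3LYP-D3(BJ)/def2-SVP lowers the barrier, counted from the complex of the two partners, by 3.7 kcal/mol. In electronic energy in the gas phase, the change from B3LYP-D3(BJ)/def2-SVP to M06-2X/6-31G(d)//B3LYP-D3(BJ)/def2-SVP moves the barrier, counted from the complex of the two partners, by 1.0 kcal/mol: the two values count as about the same. The remaining two levels share another basis set, and they too differ in functional. In electronic energy in the gas phase, the change from B3LYP-D3(BJ)/def2-SVP to ωB97M-V/def2-TZVP//B3LYP-D3(BJ)/def2-SVP lowers the barrier, counted from the complex of the two partners, by 3.5 kcal/mol. In electronic energy in the gas phase, the change from B3LYP-D3(BJ)/def2-SVP to ωB97X-D/def2-TZVP//B3LYP-D3(BJ)/def2-SVP lowers the barrier, counted from the complex of the two partners, by 5.6 kcal/mol.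

Now the barriers themselves, in the same order. The optimisation starts the series with a barrier of 33.3 kcal/mol at B3LYP-D3(BJ)/def2-SVP in the gas phase, in electronic energy, above the complex of the two partners. The opening single point gives a barrier of 29.6 kcal/mol at B3LYP/6-31G(d)//B3LYP-D3(BJ)/def2-SVP in the gas phase, in electronic energy, above the complex of the two partners. Next comes a barrier of 32.3 kcal/mol at M06-2X/6-31G(d)//B3LYP-D3(BJ)/def2-SVP in the gas phase, in electronic energy, above the complex of the two partners. The third single point yields a barrier of 29.8 kcal/mol at ωB97M-V/def2-TZVP//B3LYP-D3(BJ)/def2-SVP in the gas phase, in electronic energy, above the complex of the two partners. The series closes with a barrier of 27.7 kcal/mol at ωB97X-D/def2-TZVP//B3LYP-D3(BJ)/def2-SVP in the gas phase, in electronic energy, above the complex of the two partners.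

The two ends of the path, with `CO[SiH](OC)[SiH2]c1ccc(C)cc1` on the product side, remain to be compared. The optimisation comes with a -16.9 kcal/mol reaction energy at B3LYP-D3(BJ)/def2-SVP in the gas phase, in electronic energy, between the minima at the two ends of the path. The opening single point comes with a -22.3 kcal/mol reaction energy at B3LYP/6-31G(d)//B3LYP-D3(BJ)/def2-SVP in the gas phase, in electronic energy, between the minima at the two ends of the path. The calculation continues with a -19.0 kcal/mol reaction energy at M06-2X/6-31G(d)//B3LYP-D3(BJ)/def2-SVP in the gas phase, in electronic energy, between the minima at the two ends of the path. The third single point brings a -19.2 kcal/mol reaction energy at ωB97M-V/def2-TZVP//B3LYP-D3(BJ)/def2-SVP in the gas phase, in electronic energy, between the minima at the two ends of the path. The series closes with a -24.0 kcal/mol reaction energy at ωB97X-D/def2-TZVP//B3LYP-D3(BJ)/def2-SVP in the gas phase, in electronic energy, between the minima at the two ends of the path.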